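`C[N@@+:7](c1ccccc1)([CH2:2][C:8]#[CH:6])[O-:4]`

What happens to this rearrangement when the phenyl group on N7 is swapped for a (methoxycarbonyl)methyl group?

Let's begin with what the drawings tell us, before any calculation. The phenyl member is `C[N@@+:7](c1ccccc1)([CH2:2][C:8]#[CH:6])[O-:4]>>C[N:7](c1ccccc1)[O:4][CH:6]=[C:8]=[CH2:2]`, and the (methoxycarbonyl)methyl member is `COC(=O)C[N@@+:7](C)([CH2:2][C:8]#[CH:6])[O-:4]>>COC(=O)C[N:7](C)[O:4][CH:6]=[C:8]=[CH2:2]`. In both, N7 has a positive formal charge and four bonds: one to a methyl group, one to O4, which has a negative formal charge, one to C2 of the alkyne chain, and one to the group we are changing. In both, C6-O4 forms and C2-N7 breaks, while O4 keeps its bond to N7. In the product C6-C8 is drawn double and C8-C2 gains double-bond character, giving an allene.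

Now look at where the change sits. The phenyl ring, or the methylene carrying the ester group, stands directly on N7, an atom that loses a bond. That same atom holds O4, the atom that gains one. This leaves us some questions. What does the swap do to the barrier? What happens at the bond on N7 itself? And what happens at the new bond?

Before any energies, a word on how to read them: unless the sentence names something else, read every energy as electronic energy at ωB97M-V/def2-TZVP on geometries from B3LYP-D3(BJ)/def2-SVP in the gas phase and every barrier as measured from the reactant at its lowest located minimum. In the calculation, going from the phenyl member to the (methoxycarbonyl)methyl member raises the barrier in electronic energy above the reactant at its lowest located minimum at ωB97M-V/def2-TZVP//B3LYP-D3(BJ)/def2-SVP in the gas phase by 2.0 kcal/mol, from 22.6 kcal/mol to 24.6 kcal/mol.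

Now for the transition states, taking the bond on N7 to begin with. Here C2-N7 at the transition state of the phenyl member, 2.07 Å, is longer than that bond at the transition state of the (methoxycarbonyl)methyl member, 2.02 Å. To follow each bond's progress we need one more convention: bond orders are Wiberg bond orders in the IAO basis, at B3LYP-D3(BJ)/def2-SVP. For this breaking bond, the share of its change in bond order that C2-N7 has made at the transition state of the phenyl member, 52%, and that at the transition state of the (methoxycarbonyl)methyl member, 50%, are about the same.

Then we turn to the new bond between C6 and O4. The computed structures show that C6-O4 at the transition state of the (methoxycarbonyl)methyl member, 2.26 Å, is shorter than that bond at the transition state of the phenyl member, 2.59 Å. In terms of progress, the share of its change in bond order that C6-O4 has made at the transition state of the phenyl member, 13%, is smaller than that at the transition state of the (methoxycarbonyl)methyl member, 22%.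

Now compare the two bonds within each member. C2-N7 is further along than C6-O4 at the transition state of the phenyl member, and at the transition state of the (methoxycarbonyl)methyl member, C2-N7 is further along than C6-O4. As for position along the path, the transition state is early in both members.

Where does the step end? The reaction energy in electronic energy between the reactant and the product, each at its lowest located minimum at ωB97M-V/def2-TZVP//B3LYP-D3(BJ)/def2-SVP in the gas phase for the phenyl member, -18.3 kcal/mol, is lower than that for the (methoxycarbonyl)methyl member, -14.6 kcal/mol.

For a second reading of the barriers, the barrier in electronic energy above the reactant at its lowest located minimum at B3LYP-D3(BJ)/def2-SVP in the gas phase for the phenyl member, 12.6 kcal/mol, is lower than that for the (methoxycarbonyl)methyl member, 15.8 kcal/mol.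

And the C6-O4 distance at the transition state: does it go along with the barrier?

In this pair the lower barrier in electronic energy above the reactant at its lowest located minimum at ωB97M-V/def2-TZVP//B3LYP-D3(BJ)/def2-SVP in the gas phase goes with the longer C6-O4 distance at the transition state.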